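Look at what sits on the reacting atoms, and start with the drawing: `CC[CH:1]=[N+:5]=[N-:9].CN(C)C(=O)[C:4]#[N:7]>>CC[C@H:1]1[N:5]=[N:9][N:7]=[C:4]1C(=O)N(C)C`. C1 carries an ethyl group and one hydrogen, and it is bonded to N5, the middle nitrogen, with N9 at the end of the chain. In the other molecule, C4 carries the dimethylamide group through its carbonyl carbon, and C4 is triple-bonded to N7. Can you see what joins to what? As drawn, from left to right, this step is a 1,3-dipolar cycloaddition of a diazo compound to a cyano group.

Read the product and you have the bond changes. C1-C4 forms and N9-N7 forms, so two bonds form and a ring of five atoms closes: C1, N5, N9, N7 and C4. C1-N5 drops to a single bond. C4-N7 is drawn triple on the left and double in the ring.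

So what is open? How high is the saddle point between these two ends? Does that height stay put when you keep the geometries and take another level? And where does the step lead?

Any barrier you quote needs a convention for how it is counted: here the level is ωB97M-V/def2-TZVP//B3LYP-D3(BJ)/def2-SVP in the gas phase, energies are told in electronic energy and a barrier is measured from the separated molecules, save where something else is named. How high is it, then? The calculation finds a 10.2 kcal/mol barrier above the separated molecules, in electronic energy at ωB97M-V/def2-TZVP//B3LYP-D3(BJ)/def2-SVP in the gas phase.

Now keep the very same structures and ask the question again at other levels. On the geometries optimised at B3LYP-D3(BJ)/def2-SVP, the saddle point's and those of the minima on both sides, the barrier in electronic energy above the separated molecules in the gas phase comes to 6.6 kcal/mol at B3LYP-D3(BJ)/def2-SVP, 11.8 kcal/mol at B3LYP/6-31G(d), 5.3 kcal/mol at B3LYP-D3(BJ)/6-31G(d), 5.3 kcal/mol at PBE0-D3(BJ)/def2-SVP and 10.2 kcal/mol at ωB97M-V/def2-TZVP. Each of these values belongs to one and the same saddle point.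

Next, compare the levels one at a time with the level that produced the geometries. From B3LYP-D3(BJ)/def2-SVP to B3LYP/6-31G(d)//B3LYP-D3(BJ)/def2-SVP the barrier, counted from the separated molecules, rises by 5.2 kcal/mol; both barriers are in electronic energy in the gas phase. Then, from B3LYP-D3(BJ)/def2-SVP to B3LYP-D3(BJ)/6-31G(d)//B3LYP-D3(BJ)/def2-SVP the barrier, counted from the separated molecules, falls by 1.3 kcal/mol; both barriers are in electronic energy in the gas phase. And from B3LYP-D3(BJ)/def2-SVP to PBE0-D3(BJ)/def2-SVP//B3LYP-D3(BJ)/def2-SVP the barrier, counted from the separated molecules, falls by 1.3 kcal/mol; both barriers are in electronic energy in the gas phase.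

Where does the step lead? The path has a reaction energy that comes to -11.3 kcal/mol between the minima at the two ends of the path, in electronic energy at B3LYP-D3(BJ)/def2-SVP in the gas phase. The step shows a reaction energy that comes to -15.8 kcal/mol between the minima at the two ends of the path, in electronic energy at ωB97M-V/def2-TZVP//B3LYP-D3(BJ)/def2-SVP in the gas phase.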